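`CO[C:5]1=[CH:2][CH:3]=[CH:6]C1.FC(F)(F)[CH:1]=[O:4]`

Two bonds have to be made in this step, C5-C1 and C6-O4, and you can read both off the reaction as drawn: `CO[C:5]1=[CH:2][CH:3]=[CH:6]C1.FC(F)(F)[CH:1]=[O:4]>>CO[C@:5]12C[C@H:6]([CH:3]=[CH:2]1)[O:4][C@@H:1]2C(F)(F)F`. The step drawn here, read from left to right, is a hetero-Diels-Alder reaction of a diene with a heterodienophile. What do you have on the left? One molecule is a five-membered carbon ring with a methoxy group on C5. Its two double bonds are C5-C2 and C3-C6, and its methylene carbon links C5 and C6, the two ends of the diene. The other molecule is trifluoroacetaldehyde, with the carbon-oxygen double bond C1-O4 and with a trifluoromethyl group and a hydrogen on C1. What do you have on the right? One molecule, a bicyclic ether, in which C5 is bonded to C1 and C6 to O4. Does any pair of bonded atoms come apart? None does: every other change you can see is a change of bond order. C5-C2 drops to a single bond, C3-C6 drops to a single bond, C1-O4 drops to a single bond, and C2-C3 rises to a double bond. Which ring is new? C5, C2, C3, C6, O4 and C1 make a ring of six atoms, and the methylene carbon bridges C5 and C6 across it. The product is drawn with C5, C6 and C1 as stereocentres. Geometries, harmonic frequencies and energies are all computed at B3LYP-D3(BJ)/def2-SVP in the gas phase; for both reaction energies the reactant side's energy is taken off the product side's: a difference between the separate, relaxed molecules of the two sides; the class is one in which two molecules become one. This step's reaction energy is -13.0 kcal/mol in electronic energy and -8.8 kcal/mol with zero-point energy: a correction of +4.2 kcal/mol. The correction is a change in zero-point energy, the energy that every vibration keeps even at absolute zero: two molecules end as one, so free motion has turned into further vibrations, and the product side holds more zero-point energy. Taking every class together, over 22,029 computed steps in which two molecules become one, none larger than 28 non-hydrogen atoms, the corrections centre on a median of +4.5 kcal/mol, with four in five between +3.4 kcal/mol and +5.6 kcal/mol; for a step whose class is not counted, that gives: electronic reaction energy plus 4.5 kcal/mol, margin 1.1 kcal/mol. That margin comes from the classes counted, most of them cycloadditions, and holds less often outside them. +5.0 kcal/mol is the median correction of 648 counted steps of this one class; four in five of them lie from +3.4 kcal/mol to +5.7 kcal/mol; the step told here stands inside that range. To estimate the reaction energy with zero-point energy of a further step of this class, add 5.0 kcal/mol to its electronic reaction energy and allow 1.6 kcal/mol, that range's farthest reach from its median; it is the correction's spread that the margin measures: how accurate the reaction energy is at this level is another matter. Worked on this step, the rule by the count of molecules gives -8.5 kcal/mol; computed: -8.8 kcal/mol; 0.3 kcal/mol apart, inside the count's margin of 1.1 kcal/mol. By the class's rule the estimate is -13.0 kcal/mol plus 5.0 kcal/mol, or -8.0 kcal/mol: a gap of 0.8 kcal/mol to the computed -8.8 kcal/mol, inside that rule's margin of 1.6 kcal/mol; of the two the rule by the count of molecules lands nearer.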